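Question: for the ring closure between `CO[CH:4]=[C:6]=O` and `[CH:8]1=[CH:9]OCC1`, how high is the barrier, and how does the number depend on the level at which it is evaluated?

Answer. Two bonds have to be made, C4-C9 and C6-C8, and none is broken. In `CO[CH:4]=[C:6]=O` the atom C4 carries the methoxy group and C6 carries the terminal oxygen. In `C1C[CH:8]=[CH:9]O1` the atoms C8 and C9 are the two doubly bonded ring carbons, and C9 is the one joined to the ring oxygen. The bonds C4-C6 and C8-C9 each drop to a single bond. The product `CO[C@H:4]1[C:6](=O)[C@@H:8]2CCO[C@H:9]12` therefore holds a new four-membered ring of C4, C6, C8 and C9, joined along one edge to the five-membered ring that was there from the start.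

The saddle point and the minima on both sides were optimised at B3LYP-D3(BJ)/def2-SVP; every other level is a single point on those structures. As a convention, what follows is electronic energy at B3LYP-D3(BJ)/def2-SVP in the gas phase wherever nothing else is named, with each barrier counted from the separated molecules.

What does leaving the level of the optimisation do to the barrier? Take the four other levels in turn, beginning with the one that keeps the same name and changes only the basis set: set against B3LYP-D3(BJ)/def2-SVP, B3LYP-D3(BJ)/def2-TZVP//B3LYP-D3(BJ)/def2-SVP raises the barrier, counted from the separated molecules, by 2.9 kcal/mol, both in electronic energy in the gas phase. For the next level, set against B3LYP-D3(BJ)/def2-SVP, M06-2X/def2-TZVP//B3LYP-D3(BJ)/def2-SVP raises the barrier, counted from the separated molecules, by 5.7 kcal/mol, both in electronic energy in the gas phase. Two levels remain, and for the one with the basis set of the optimisation, set against B3LYP-D3(BJ)/def2-SVP, PBE0-D3(BJ)/def2-SVP//B3LYP-D3(BJ)/def2-SVP lowers the barrier, counted from the separated molecules, by 1.5 kcal/mol, both in electronic energy in the gas phase. For its partner, set against B3LYP-D3(BJ)/def2-SVP, PBE0-D3(BJ)/def2-TZVP//B3LYP-D3(BJ)/def2-SVP moves the barrier, counted from the separated molecules, by 0.6 kcal/mol, which counts as about the same, both in electronic energy in the gas phase.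

How high, then, is the barrier itself at each of them? In the same order of levels, with the saddle point and the minima on both sides kept as optimised at B3LYP-D3(BJ)/def2-SVP, the barrier in electronic energy above the separated molecules in the gas phase comes to 2.3 kcal/mol at B3LYP-D3(BJ)/def2-SVP, 5.3 kcal/mol at B3LYP-D3(BJ)/def2-TZVP, 8.1 kcal/mol at M06-2X/def2-TZVP, 0.9 kcal/mol at PBE0-D3(BJ)/def2-SVP and 2.9 kcal/mol at PBE0-D3(BJ)/def2-TZVP.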